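`[H]/N=C(\N)N1CCC(c2ccc(-c3nnc(-c4cc[c:5]([CH:3]5[CH2:6][CH2:9][N:7](/[C:1](N)=[N:4]\[H])[CH2:2][CH2:8]5)cc4)n3C)cc2)CC1`

The part that moves is the saturated six-membered ring C6-C9-N7-C2-C8-C3, with N7 bonded to C1 of a guanidine-like group and C3 bonded to C5 of a benzene ring. The whole molecule is this: `[H]/N=C(\N)N1CCC(c2ccc(-c3nnc(-c4cc[c:5]([CH:3]5[CH2:6][CH2:9][N:7](/[C:1](N)=[N:4]\[H])[CH2:2][CH2:8]5)cc4)n3C)cc2)CC1` Going outward from C5, the chain runs through a triazole and a second benzene ring to a second piperidine, which carries its own guanidine-like group. The motion is a piperidine ring passing out of its chair. C5 on C3 is equatorial in the starting chair. The origin of energies and geometries is OrbMol v2, a neural network potential.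

The forecaster began from the saturated ring and took the ordinary chair-to-twist-boat path as the baseline, with the crest set mostly by neighbouring ring bonds forced into eclipsing and the end point keeping some torsional strain. N7 looked fairly trigonal to the forecaster, its lone pair spread into the carbon-nitrogen double bond of the attached group, and that promised fewer eclipsing interactions about C9-N7 and N7-C2, with the barrier and the twist-boat energy both a little lower than in an all-carbon ring. Against this the forecaster set the crowding between the substituents on C1 and the ring methylenes C9 and C2, which twisting might relieve or might pay for in lost conjugation, and judged that the two effects roughly cancelled. The aryl group was placed at the far end of the ring from N7, too remote to touch the guanidine-like group and adding only a little penalty through closer contacts with ring hydrogens. The triazole and the second piperidine were treated as spectators. On those grounds the forecaster committed to one figure for the barrier and one for the height of the twist-boat above the chair.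

Now the calculation. From the chair the ring passes to a twist-boat. The zero is the starting minimum, in gas-phase electronic energy. The crest of the path carries a barrier of 7.6 kcal/mol. One starting conformer underlies the barrier. For the barrier the forecast was 10.0 kcal/mol, 2.4 kcal/mol too high. The step ends 4.8 kcal/mol above its start. The guess for end minus start, 4.6 kcal/mol, turned out 0.2 kcal/mol too low. The twist-boat sits behind a return barrier of 2.8 kcal/mol.

Next, the geometry along the path. In the chair the ring's puckering amplitude is 0.57 Å, at the saddle point 0.61 Å, in the twist-boat 0.74 Å. The sum of the three bond angles at N7 is about 345° in the chair, 360° at the saddle point and about 355° in the twist-boat. A turn about N7-C1 comes with the motion. At the saddle point the departure from flat about N7-C1 comes to about 5°. The potential approximates ωB97M-V/def2-TZVPD. Last entry in these notes, on where the path stops. This is the first leg of a ring inversion; the way on to the other chair was not computed.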